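The reaction `N#CC[N:5]=[N+:2]=[N-:8].C=CC[CH:9]=[CH2:7]>>C=CC[C@@H:9]1[N:8]=[N:2][N:5](CC#N)[CH2:7]1` has to make two new bonds, N5-C7 and N8-C9, while N5-N2 drops to a single bond and C7-C9 drops to a single bond. The step drawn here, read from left to right, is a 1,3-dipolar cycloaddition of an azide to an alkene. The azide is cyanomethyl azide, an unbranched chain of three nitrogen atoms attached to carbon at one end. N5 carries the cyanomethyl group, a methylene carbon that bears a cyano group. N2 is the central nitrogen, drawn with a formal positive charge and with double bonds to N5 and N8. N8 is the terminal nitrogen, drawn with a formal negative charge and carrying no substituent. The alkene partner is a chain of five carbons with a double bond at each end, and one methylene carbon links the two double bonds. One of these double bonds carries the labels. C7 is its methylene end, with two hydrogens, and C9 is its inner carbon, with one hydrogen and an allyl group. The other double bond belongs to that allyl group and is drawn unchanged in the product, as is the cyano group on its methylene carbon. The product holds a new ring of five atoms, closed through N5-C7 and N8-C9, with one drawn double bond, between N2 and N8, and no formal charges. N5 now bears the cyanomethyl group as a ring nitrogen with three single bonds. C9 now bears N8, C7, a hydrogen and the allyl group, which makes it a stereocentre, drawn in a single configuration. B3LYP-D3(BJ)/def2-SVP, gas phase, for energies, geometries and harmonic frequencies alike; in this class two molecules meet at the saddle point, and both barriers count from the separated molecules. Added here is the change in zero-point energy, the energy that a molecule's vibrations keep even at absolute zero. The barrier goes from 11.6 kcal/mol in electronic energy to 12.9 kcal/mol with zero-point energy: by +1.3 kcal/mol. In the 470 reactions counted for this class the median correction is +1.1 kcal/mol, four in five from +0.9 kcal/mol to +1.4 kcal/mol. What to try on a further reaction of the class: add 1.1 kcal/mol, allow a margin of 0.3 kcal/mol; at least four cases in five stayed inside that. Here: 11.6 kcal/mol plus 1.1 kcal/mol makes 12.7 kcal/mol, against 12.9 kcal/mol computed: 0.2 kcal/mol apart, inside the margin.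

How often such an estimate holds was counted on some computed cases of the class; for further cases it may hold less often.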